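`CC[C:9](=[O:3])/[CH:2]=[C:1](/C)[O:5][C:4](=O)c1ccc(Cl)cc1>>CC/[C:9]([O:3][C:4](=O)c1ccc(Cl)cc1)=[CH:2]/[C:1](C)=[O:5]`

`CC[C:9](=[O:3])/[CH:2]=[C:1](/C)[O:5][C:4](=O)c1ccncc1>>CC/[C:9]([O:3][C:4](=O)c1ccncc1)=[CH:2]/[C:1](C)=[O:5]`

As drawn, from left to right, either reaction is a 1,5-shift of an acyl group between the two oxygens of an enol ester of a 1,3-dicarbonyl compound.

The single change between the two structures is the group on C4: the 4-chlorophenyl member carries a benzene ring with chlorine at the ring position opposite the bond to C4, and the 4-pyridyl member carries a pyridine ring with its nitrogen at that position. This group sits directly on C4, an atom at which one bond forms and another breaks. Everything else in the two drawings is identical. Each reactant is an enol ester. C9 is a ketone carbon that bears an ethyl group and is doubly bonded to O3. It is joined to C2, which carries one hydrogen and is doubly bonded to C1. C1 bears a methyl group and O5, and O5 links it to C4, the carbonyl carbon of the ester. In both reactions the O3-C4 bond forms and the O5-C4 bond breaks. Within the chain, C9-C2 and C1-O5 each rise to a double bond, while O3-C9 and C2-C1 each drop to a single bond. Each product is an isomer of its reactant and is again an enol ester, now with the acyl group on O3, C9 as the enol carbon and C1 as the ketone carbon.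

Both members' barriers are counted from the reactant at its lowest located minimum; the geometries come from B3LYP-D3(BJ)/def2-SVP for both levels; all barriers here are electronic energies in the gas phase; at 1.0 kcal/mol or less a gap counts as too close to call.

At M06-2X/def2-TZVP the calculation gives 18.7 kcal/mol for the 4-chlorophenyl member and 17.6 kcal/mol for the 4-pyridyl member; the gap is 1.1 kcal/mol, and the lower barrier is the 4-pyridyl member's.

For the 4-chlorophenyl member the barrier at ωB97M-V/def2-TZVP is 16.2 kcal/mol, for the 4-pyridyl member it is 15.2 kcal/mol; the gap, 1.0 kcal/mol, is too close to call.

With the change of level the 4-chlorophenyl member's barrier moves by -2.5 kcal/mol and the 4-pyridyl member's by -2.4 kcal/mol; with its sign, as the 4-pyridyl member's barrier less the 4-chlorophenyl member's, the gap reads -1.1 kcal/mol and then -1.0 kcal/mol: a move of 0.1 kcal/mol.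

For the 311 pairs counted in this class, which 235 reactions make up, barriers move by 2.3 kcal/mol in the median, gaps by 0.2 kcal/mol, each taken without its sign; in eight of ten pairs the gap moves by 0.4 kcal/mol at most; of the 170 pairs whose gap is called at M06-2X/def2-TZVP, the order is kept at ωB97M-V/def2-TZVP by 158, turned round by none and too close to call for 12; this pair is one of those counted.

Where a further pair of the class comes in, carry the gap over from M06-2X/def2-TZVP to ωB97M-V/def2-TZVP unchanged and allow 0.4 kcal/mol, which covers eight cases of ten; against a gap's 0.2 kcal/mol, a barrier's own median move is 2.3 kcal/mol: twice as much or more; what is counted is how the change of level carries through a pair, not the error of either level.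

With 0.1 kcal/mol, the move of this pair's gap lies within the 0.4 kcal/mol that eight of ten keep; the 4-pyridyl member has the lower barrier at M06-2X/def2-TZVP; at ωB97M-V/def2-TZVP the two are too close to call.

How often such an estimate holds was counted on some computed cases of the class; for further cases it may hold less often.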